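Which bonds are new and which are gone in `CC(=O)[CH:7]=[N+:2]=[N-:4].C[C:3](C)=[N:1]C(F)(F)F>>CC(=O)[C@@H:7]1[N:2]=[N:4][N:1](C(F)(F)F)[C:3]1(C)C`?

An acetyl group sits on C7 of the diazo compound `CC(=O)[CH:7]=[N+:2]=[N-:4]`, the carbon end of the chain that runs through N2 to N4. In the imine `C[C:3](C)=[N:1]C(F)(F)F`, two methyl groups sit on C3 and a trifluoromethyl group sits on N1.

As drawn, from left to right, this step is a 1,3-dipolar cycloaddition of a diazo compound to an imine.

The diazo compound is drawn with double bonds C7-N2 and N2-N4, a formal positive charge on N2 and a formal negative charge on N4. The imine has its double bond between C3 and N1. The product side holds one molecule, `CC(=O)[C@@H:7]1[N:2]=[N:4][N:1](C(F)(F)F)[C:3]1(C)C`, a ring of five atoms, C7, N2, N4, N1 and C3, drawn with no formal charges. Two bonds form. C7-C3 joins the carbon end of the diazo compound to the carbon of the imine, and N4-N1 joins the terminal nitrogen of the chain to the nitrogen of the imine. C7-N2 drops to a single bond, and C3-N1 drops to a single bond. Neither of these two pairs of atoms comes apart. C7 is drawn as a stereocentre in the product, with the acetyl group and one hydrogen as its two ring substituents.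

Each reaction energy is the difference between the separate, relaxed molecules of the two sides: what the product side has, less what the reactant side has; energies, geometries and harmonic frequencies alike come from B3LYP-D3(BJ)/def2-SVP, gas phase; the class is one in which two molecules become one. This step has an electronic reaction energy of -13.9 kcal/mol; with zero-point energy it stands at -9.5 kcal/mol: a correction of +4.4 kcal/mol. The correction is a change in zero-point energy, the energy that every vibration keeps even at absolute zero: two molecules end as one, so free motion has turned into further vibrations, and the product side holds more zero-point energy. Leaving the class aside and counting all 22,029 computed steps in which two molecules become one, none larger than 28 non-hydrogen atoms, the median of the corrections is +4.5 kcal/mol and four in five fall between +3.4 kcal/mol and +5.6 kcal/mol; for a step whose class is not counted, that gives: electronic reaction energy plus 4.5 kcal/mol, margin 1.1 kcal/mol. That count is mostly of cycloadditions, though, and a whole class of any kind can lie outside its margin. Counting this class alone, 68 steps give a median correction of +4.9 kcal/mol, four in five between +4.3 kcal/mol and +5.5 kcal/mol; this step lies inside that range. With the class known, add 4.9 kcal/mol to a further step's electronic reaction energy to get the one with zero-point energy, with a margin of 0.6 kcal/mol (how far that range reaches from its median); the margins told here describe the correction's spread, not the reaction energy's accuracy. The coarser rule, worked on this step, gives -9.4 kcal/mol where the calculation has -9.5 kcal/mol: 0.1 kcal/mol apart, inside the coarser rule's margin of 1.1 kcal/mol. The class's rule yields -13.9 kcal/mol plus 4.9 kcal/mol, that is -9.0 kcal/mol, and leaves 0.5 kcal/mol to the computed -9.5 kcal/mol: inside the class's margin of 0.6 kcal/mol; here the coarser rule comes nearer.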